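In `CC(=O)N(C)c1ccc[c:4]([O:9][C:6](C)=[S:7])c1>>CC(=O)N(C)c1ccc[c:4]([S:7][C:6](C)=[O:9])c1`, the bond to be made is C4-S7 and the bond to be broken is C4-O9. As drawn, from left to right, this step is a 1,3 shift of an aryl group from oxygen to sulfur in O-aryl thiono compounds. The reactant is the aryl thionoester of acetic acid: the ring carbon C4 carries the ester oxygen O9, and O9 is joined by a single bond to C6. C6 is a thiocarbonyl carbon, with a methyl group on it and a double bond to S7. The four reacting atoms form a chain in the order C4, O9, C6, S7, with S7 at its end. The benzene ring bears a further substituent, an amide nitrogen that carries a methyl group and an acetyl group. That nitrogen stands meta to C4: one ring carbon with a hydrogen lies between the two substituted positions on one side, and three such carbons lie between them on the other. The product is an isomer of the reactant, the aryl thioester of acetic acid, and in it S7 is the atom on the ring. C4-S7 is the new bond, and S7 has C4 and C6 as its two partners. C4-O9 is lost, and C6 is the one partner of O9. O9-C6 rises to a double bond, and C6-S7 drops to a single bond. The chain of reacting atoms now runs C4, S7, C6, O9, with O9 at its end, and the group on sulfur is an acetyl group. Reaction energies are differences between the reactant and the product, each at its lowest located minimum; one set of geometries, optimised at B3LYP-D3(BJ)/def2-SVP, serves both levels; all energies are electronic energies in the gas phase. For this step the calculation gives a reaction energy of -12.6 kcal/mol at B3LYP-D3(BJ)/def2-SVP and of -13.1 kcal/mol at ωB97M-V/def2-TZVP; the shift is -0.5 kcal/mol. Over 253 counted steps of this class, shifts run from -1.9 kcal/mol to -1.0 kcal/mol in eight cases of ten, with a median of -1.4 kcal/mol; this step, one of those counted, lies over that span. Given a further step of the class, its reaction energy at B3LYP-D3(BJ)/def2-SVP less 1.4 kcal/mol stands for the one at ωB97M-V/def2-TZVP; 0.5 kcal/mol is the margin, as far as that span reaches from the median; such a margin covers the move from one level to the other and says nothing of the error left at the second. This step by the rule: -12.6 kcal/mol less 1.4 kcal/mol comes to -14.0 kcal/mol, where ωB97M-V/def2-TZVP gives -13.1 kcal/mol, 0.9 kcal/mol away, outside the margin; taken over unchanged, the value at B3LYP-D3(BJ)/def2-SVP would lie 0.5 kcal/mol from the one at ωB97M-V/def2-TZVP: closer than the rule's estimate.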